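Which bonds form and which are lost when the two molecules on the left of `CO[C:6]1=[CH:9][CH:8]=[CH:2]CC1.C[C:1]#[C:5]C#N>>CO[C@@:6]12CC[C@@H:2]([CH:8]=[CH:9]1)[C:5](C#N)=[C:1]2C` become the one on the right?

The step drawn here, read from left to right, is a Diels-Alder reaction with an alkyne as the dienophile.

A methoxy group sits on C6 and a hydrogen on C2; these two carbons are the ends of the diene in `CO[C:6]1=[CH:9][CH:8]=[CH:2]CC1`, a six-membered carbon ring whose double bonds are C6-C9 and C8-C2 and whose other two ring atoms are methylene groups. The inner diene carbons, C9 and C8, each bear one hydrogen. A methyl group sits on C1 and a cyano group on C5; these two carbons share the triple bond C1-C5 of the alkyne `C[C:1]#[C:5]C#N`. The right side is a single bicyclic molecule, `CO[C@:6]12[CH:9]=[CH:8][C@H:2](CC1)[C:5](C#N)=[C:1]2C`, with C6 and C2 as bridgeheads and three bridges between them: the two methylene groups, the pair C9 and C8, and the pair C1 and C5.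

Two bonds form. C6-C1 joins the methoxy-bearing diene end to the methyl-bearing alkyne carbon, and C2-C5 joins the other diene end to the cyano-bearing alkyne carbon. A new ring of six atoms closes through C6, C9, C8, C2, C5 and C1. No connection between atoms is lost. C6-C9 and C8-C2 each drop to a single bond, C9-C8 rises to a double bond, and C1-C5 drops to a double bond.

Everything here is at B3LYP-D3(BJ)/def2-SVP in the gas phase, the geometries and harmonic frequencies too; throughout this class two molecules become one; the two reaction energies told here are taken between the separate, relaxed molecules of the two sides, as the product side's energy less the reactant side's. This step's reaction energy: -43.3 kcal/mol in electronic energy, -39.4 kcal/mol with zero-point energy; the correction is +3.9 kcal/mol. The correction is a change in zero-point energy, the energy that every vibration keeps even at absolute zero: two molecules end as one, so free motion has turned into further vibrations, and the product side holds more zero-point energy. Taking every class together, over 22,029 computed steps in which two molecules become one, none larger than 28 non-hydrogen atoms, the correction has a median of +4.5 kcal/mol, and four in five lie between +3.4 kcal/mol and +5.6 kcal/mol; where no class is known, add 4.5 kcal/mol to the electronic reaction energy and keep a margin of 1.1 kcal/mol. That count is mostly of cycloadditions, though, and a whole class of any kind can lie outside its margin. Within the class, over 121 counted steps, the correction has its median at +4.5 kcal/mol; +3.7 kcal/mol to +5.2 kcal/mol holds four of five; the step told here stands inside that range. For a further step of the class: add 4.5 kcal/mol to its electronic reaction energy to obtain the one with zero-point energy; margin 0.8 kcal/mol, as far as that range reaches from the median; a margin here is on the correction alone, not on the reaction energy's own accuracy. For this step the coarser estimate is -38.8 kcal/mol, the computed value -39.4 kcal/mol: 0.6 kcal/mol away, inside the coarser rule's margin of 1.1 kcal/mol. By the class's rule the estimate is -43.3 kcal/mol plus 4.5 kcal/mol, or -38.8 kcal/mol: a gap of 0.6 kcal/mol to the computed -39.4 kcal/mol, inside that rule's margin of 0.8 kcal/mol; on this step neither rule is the closer.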